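Start with what is drawn. The diene is `o1[cH:2][cH:4][cH:1][cH:5]1`, a five-membered ring with one oxygen, and that oxygen is joined directly to both reacting carbons, C2 and C5. The other two ring carbons, C4 and C1, carry only hydrogen. The partner is `C/[CH:3]=[CH:6]/C#N`, an alkene with a methyl group on C3 and a cyano group on C6, placed trans across the double bond.

Two new bonds are needed: C2-C3 forms and C5-C6 forms. Within the former diene, C2-C4 drops to a single bond, C1-C5 drops to a single bond, and C4-C1 rises to a double bond. In the alkene, C3-C6 drops to a single bond. The reacting atoms make up a ring of six at the transition state, and the product is a bicycle bridged by oxygen.

The bonds are the same whichever way the two molecules meet. The fork lies only in the relative stereochemistry at the new centres. One approach goes by the name endo and ends in `C[C@H]1[C@H](C#N)[C@@H]2C=C[C@H]1O2`. The other is called exo and ends in `C[C@H]1[C@H](C#N)[C@H]2C=C[C@@H]1O2`. The methyl and cyano groups stay trans to each other in both products.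

What would one make of this fork from the structures alone? The forecaster reasoned that the trans arrangement would put exactly one of the two substituents beneath the diene in either approach. It reasoned that in the endo approach this inner group would be the cyano group. The forecaster pictured the cyano group as a slim rod that should need very little room there and might even gain something from its own pi system. In the exo approach the methyl group would take the inner place, and the forecaster thought that this rounder group would press against the hydrogens of the diene. The forecaster judged that the oxygen bridge would be too small to make up for this on the other side. The forecaster expected that the endo path would have the lower barrier.

Before any figure is quoted, the convention: energies are given in electronic energy at ωB97M-V/def2-TZVP//B3LYP-D3(BJ)/def2-SVP in the gas phase, unless something else is named, and a barrier is counted from the separated molecules. On the two barriers, the blind forecast that the endo path would have the lower barrier does not hold: the barrier in electronic energy above the separated molecules at ωB97M-V/def2-TZVP//B3LYP-D3(BJ)/def2-SVP in the gas phase on the exo path, 22.0 kcal/mol, and that on the endo path, 21.4 kcal/mol, are about the same. As for the gap itself, the barrier in electronic energy above the separated molecules at ωB97M-V/def2-TZVP//B3LYP-D3(BJ)/def2-SVP in the gas phase of the endo path and that of the exo path lie 0.6 kcal/mol apart, which counts as about the same. For a chemist planning around this selectivity the computed verdict is plain: the endo path and the exo path lie too close to name a winner.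

The product side is a separate question, and here the reaction energy in electronic energy between the separate, relaxed molecules of the two sides at ωB97M-V/def2-TZVP//B3LYP-D3(BJ)/def2-SVP in the gas phase on the endo path, -12.4 kcal/mol, is lower than that on the exo path, -11.3 kcal/mol.

Next comes the look of the two saddle points. A word on the quantities used: the bond orders are of Wiberg's kind, in the IAO basis and the charges are IAO charges, at B3LYP-D3(BJ)/def2-SVP. In terms of position along the path, the transition state is central in both paths. For the two new bonds, at the exo transition state, C2-C3 is further along than C5-C6. Setting one saddle point beside the other, the two paths are about the same in the share of its change in bond order that C2-C3 has made, the share of its change in bond order that C5-C6 has made, the charge on C2, the charge on C5, the charge on C3 and the charge on C6, all at the transition state.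

Finally, the barriers can be read at the level of the geometries themselves, where the barrier in electronic energy above the separated molecules at B3LYP-D3(BJ)/def2-SVP in the gas phase on the exo path, 19.0 kcal/mol, and that on the endo path, 18.4 kcal/mol, are about the same.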